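`C/[N:6]=[N+:9](\C)[N-:8]C(=O)C(F)(F)F.C[C:7]#[C:1]C(F)(F)F`

N6-C1 and N8-C7 are the two bonds that have to be made, and they close a ring of five atoms. N6-N9 drops to a single bond and C1-C7 drops to a double bond; nothing breaks outright. Reading `C/[N:6]=[N+:9](\C)[N-:8]C(=O)C(F)(F)F.C[C:7]#[C:1]C(F)(F)F>>C[N:6]1[N:9](C)[N:8](C(=O)C(F)(F)F)[C:7](C)=[C:1]1C(F)(F)F` from left to right shows the job that all six members share.

The nitrogen chain `C/[N:6]=[N+:9](\C)[N-:8]C(=O)C(F)(F)F` is common to all six. It runs N6, N9, N8: N6 and N9 each carry a methyl group, N9 has the formal plus charge, and N8 has the formal minus charge along with a carbonyl group that ends in three fluorines. The alkyne is where the members part ways. C1 is the carbon that goes to N6, and C7 is the one that goes to N8. C7 carries a methyl group in every member, and C1 carries the group that varies. The change therefore sits directly on a reacting carbon.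

As drawn, the members fall into three groups. In the trifluoromethyl, difluoromethyl and ethyl members, `C[C:7]#[C:1]C(F)(F)F`, `C[C:7]#[C:1]C(F)F` and `C[C:7]#[C:1]CC`, C1 is joined to a carbon with single bonds alone. In the oxazol-2-yl member, `C[C:7]#[C:1]c1ncco1`, C1 is joined to a ring carbon that sits between nitrogen and oxygen. In the methoxy member, `C[C:7]#[C:1]OC`, C1 is joined to oxygen, and in the methylthio member, `CC#CSC`, to sulfur.

How high is the climb for each of these? Barriers are counted from the complex of the two partners; unless something else is named they are given in electronic energy, in the gas phase, at ωB97M-V/def2-TZVP//B3LYP-D3(BJ)/def2-SVP. In the calculation, the barrier in electronic energy above the complex of the two partners at ωB97M-V/def2-TZVP//B3LYP-D3(BJ)/def2-SVP in the gas phase for the trifluoromethyl member, 17.3 kcal/mol, is lower than that for the oxazol-2-yl member, 21.2 kcal/mol. Computed side by side, the barrier in electronic energy above the complex of the two partners at ωB97M-V/def2-TZVP//B3LYP-D3(BJ)/def2-SVP in the gas phase for the difluoromethyl member, 18.3 kcal/mol, and that for the ethyl member, 18.6 kcal/mol, are about the same. For the two members with oxygen or sulfur on C1, the calculation has it that the barrier in electronic energy above the complex of the two partners at ωB97M-V/def2-TZVP//B3LYP-D3(BJ)/def2-SVP in the gas phase for the methoxy member, 20.2 kcal/mol, is lower than that for the methylthio member, 21.9 kcal/mol. All six lie within a range of 4.6 kcal/mol between the lowest and the highest value of the barrier in electronic energy above the complex of the two partners at ωB97M-V/def2-TZVP//B3LYP-D3(BJ)/def2-SVP in the gas phase in the series.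

What does the transition state look like from one member to the next? The bond orders are of Wiberg's kind, in the IAO basis and the charges are IAO charges, at B3LYP-D3(BJ)/def2-SVP. The transition state is early in all six members. How long is N6-C1 at that point? In rising order of the length of N6-C1 at the transition state: the methoxy member, 2.05 Å; the difluoromethyl member, 2.13 Å, and the ethyl member, 2.13 Å, and the methylthio member, 2.13 Å, and the trifluoromethyl member, 2.13 Å, about the same; the oxazol-2-yl member, 2.20 Å. And N8-C7? In rising order of the length of N8-C7 at the transition state: the oxazol-2-yl member, 2.09 Å; the difluoromethyl member, 2.18 Å, and the methylthio member, 2.18 Å, and the trifluoromethyl member, 2.19 Å, and the ethyl member, 2.21 Å, about the same; the methoxy member, 2.27 Å.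

Lengths are one view, and the share of the way each new bond has covered is another. N6-C1 and N8-C7 are about equally far along at the transition state of the trifluoromethyl member. N6-C1 has covered 34% of the way to its product bond order at the transition state of the methoxy member, and N8-C7 has covered 27% of the way to its product bond order. N6-C1 has covered 29% of the way to its product bond order at the transition state of the oxazol-2-yl member, and N8-C7 has covered 34% of the way to its product bond order.

Now the charge on C7, the carbon with the methyl group in every member. The calculation finds 0.06 e on C7 at the transition state of the trifluoromethyl member, 0.06 e on C7 at the transition state of the oxazol-2-yl member and 0.05 e on C7 at the transition state of the difluoromethyl member. The remaining three members carry -0.01 e on C7 at the transition state of the ethyl member, -0.07 e on C7 at the transition state of the methoxy member and 0.01 e on C7 at the transition state of the methylthio member.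

Does the charge on C7 at the transition state go along with the barrier here?

Among the six members, in six of the eight pairs that differ in both, the lower barrier in electronic energy above the complex of the two partners at ωB97M-V/def2-TZVP//B3LYP-D3(BJ)/def2-SVP in the gas phase goes with the more positive charge on C7 at the transition state, in the other two with the more negative; in three further pairs the barrier differs though that charge does not.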